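The bonds to make and break are read off `CC(C)(C)/[N:9]=[CH:6]/[CH:4]=[N+:5]=[N-:3]>>CC(C)(C)[n:9]1[cH:6][cH:4][n:5][n:3]1`: N9-N3 is made, and none is broken. As drawn, from left to right, this step is a ring closure of an alpha-diazoimine to a 1,2,3-triazole. On the left stands an open chain. A tert-butyl group sits on the imine nitrogen N9, which is double-bonded to C6. C6 carries one hydrogen and a single bond to C4, and C4 carries one hydrogen and the diazo group. In that diazo group N5 bears the formal positive charge and the end nitrogen N3 the formal negative charge, with N5 as the sole partner of N3. On the right stands a neutral triazole, with a five-membered ring of three nitrogens and two carbons. The ring runs N9, C6, C4, N5, N3. N9 there has three partners: the tert-butyl group, C6 and N3. C6-C4 gains double-bond character. N9-C6 and N5-N3, drawn double on the left, are ring bonds on the right. Reaction energies are differences between the reactant and the product, each at its lowest located minimum; the energies are electronic, in the gas phase; one set of geometries, optimised at B3LYP-D3(BJ)/def2-SVP, serves both levels. At B3LYP-D3(BJ)/def2-SVP this step's reaction energy is -24.1 kcal/mol; at B3LYP-D3(BJ)/def2-TZVP it is -21.2 kcal/mol, a shift of +2.9 kcal/mol. Within the class, over 92 counted steps, the median shift is +2.3 kcal/mol, with eight of ten between +1.9 kcal/mol and +2.8 kcal/mol; this step, one of those counted, lies over that span. For a further step in this class, its reaction energy at B3LYP-D3(BJ)/def2-SVP plus 2.3 kcal/mol stands for the one at B3LYP-D3(BJ)/def2-TZVP, with a margin of 0.5 kcal/mol, that span's farthest reach from its median; it is the shift's spread that the margin measures: how near either level comes to the true value is another matter. This step by the rule: -24.1 kcal/mol plus 2.3 kcal/mol comes to -21.8 kcal/mol, against -21.2 kcal/mol at B3LYP-D3(BJ)/def2-TZVP, a gap of 0.6 kcal/mol, outside the margin.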